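`Cl/[CH:4]=[CH:7]/[CH:2]=[CH2:3].C[C:5]1=[CH:9]CCC1=O>>C[C@:5]12C(=O)CC[C@H:9]1[CH2:3][CH:2]=[CH:7][C@H:4]2Cl`

`Cl/[CH:4]=[CH:7]/[CH:2]=[CH2:3].CO[C:5]1=[CH:9]CCC1=O>>CO[C@:5]12C(=O)CC[C@H:9]1[CH2:3][CH:2]=[CH:7][C@H:4]2Cl`

As drawn, from left to right, either reaction is a Diels-Alder reaction.

The methyl member and the methoxy member differ at one atom, C5 of the ring partner: the methyl member has a methyl group there, and the methoxy member has a methoxy group, bound to C5 through its oxygen. The rest of the two drawings is the same. In both, the diene is a chlorobutadiene, a chain of the four carbons C3, C2, C7 and C4, with double bonds at C3-C2 and C7-C4, a chlorine on C4 and a methylene end at C3. Its partner is a cyclopentenone with five ring atoms; the ring double bond is C9-C5, and C5 is also bonded to the ketone carbon. Two bonds form, C3-C9 and C4-C5. C3-C2, C7-C4 and C9-C5 each drop to a single bond, and C2-C7 rises to a double bond. The changed group stands on C5, an atom that gains a bond. Each product has two rings: a new six-membered ring of C3, C2, C7, C4, C5 and C9, with its double bond at C2-C7, shares the C9-C5 bond with the five-membered ketone ring. C4 keeps the chlorine, and C5 carries its group, the ketone carbon, C4 and C9.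

At 1.0 kcal/mol or less a gap counts as too close to call; either member's barrier starts from the separated molecules; no structure is optimised anew in the solvent model: the geometries are the gas-phase ones; every barrier below is an electronic energy at B3LYP-D3(BJ)/def2-SVP. In the gas phase one finds a barrier of 13.3 kcal/mol for the methyl member and of 9.2 kcal/mol for the methoxy member, a gap of 4.1 kcal/mol with the methoxy member as the lower. The methyl member comes to a barrier of 12.6 kcal/mol in a conductor-like polarizable continuum model of acetonitrile, the methoxy member to one of 11.8 kcal/mol; with 0.8 kcal/mol between the two, the barriers are too close to call. With the change of medium the methyl member's barrier moves by -0.7 kcal/mol and the methoxy member's by +2.6 kcal/mol; taken as the methoxy member's barrier less the methyl member's, the gap is -4.1 kcal/mol in the gas phase and -0.8 kcal/mol in the conductor-like model of acetonitrile, a move of 3.3 kcal/mol. Across 3,459 counted pairs of 3,704 reactions in this class, the sizes of the moves have these medians: 0.8 kcal/mol for a barrier, 0.4 kcal/mol for a gap; for eight of ten gaps the move is 1.0 kcal/mol or less; the order that is called in the gas phase, in 2,014 pairs, stands in the conductor-like model of acetonitrile in 1,714, is turned round in 3 and is too close to call in 297; this pair is among those counted. Turning to a further pair of the class, the gap in the gas phase carries over to the conductor-like model of acetonitrile as it is, within 1.0 kcal/mol in eight cases of ten; a barrier by itself moves by 0.8 kcal/mol in the median, at least twice as far as a gap (0.4 kcal/mol); how true the continuum model is lies outside these numbers. Worked on this pair: a move of 3.3 kcal/mol, beyond the 1.0 kcal/mol that eight of ten keep; the pair's order, called in the gas phase, comes too close to call in the conductor-like model of acetonitrile.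

How often such an estimate holds was counted on some computed cases of the class; for further cases it may hold less often.

Outside that comparison, on the same geometries, the more reliable ωB97M-V/def2-TZVP gives gas-phase barriers of 21.1 kcal/mol for the methyl member and 19.3 kcal/mol for the methoxy member. In acetonitrile, by the same solvent shifts as above, they become 20.4 kcal/mol for the methyl member and 21.9 kcal/mol for the methoxy member, so there the methyl member has the lower barrier.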